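The bonds to be made and broken can be read straight off the drawing: `c1c(c(cc2n(c(c(=O)n(c21)C[C@@H:1]([O:9][C:4](C)=[O:2])[C@H:5]([C@@H](CO)O)O)=O)CC(OCC)=O)C)C>>n1(C/[CH:1]=[C:5](\O)[C@@H](CO)O)c2cc(C)c(cc2n(CC(=O)OCC)c(c1=O)=O)C.[O:9]=[C:4]([OH:2])C`. You need one new bond, O2-H5, and you lose two, C1-O9 and C5-H5. This is a loss of acetic acid from an acetate.

What sits on these atoms? C1 carries the acetate through O9, plus a methylene group that joins it to a ring nitrogen. C5, its neighbour, carries a hydroxyl group, H5 and a carbon with the rest of the side chain. O2 is the carbonyl oxygen of that acetate, double-bonded to C4. So the acetate that leaves C1 takes H5 from C5 onto O2.

Now look at the products. In the acid, C4-O2 becomes single and O9-C4 becomes a double bond. In the other product, C1-C5 becomes a double bond, and C5 keeps its hydroxyl group.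

That leaves you with some open questions. How stretched are the two breaking bonds at the transition state? Where does H5 sit between C5 and O2? What has happened to the bonds around C4?

Begin with the reactant, which has a C1-O9 distance of 1.44 Å at the reactant end of the path and C5-H5 at 1.09 Å at the reactant end. The acid on the product side has O2-H5 measuring 0.98 Å at the end of the path. And the transition state? The saddle point shows O2-H5 at 1.32 Å and C1-O9 at 1.99 Å and C5-H5 at 1.32 Å at the saddle point.

Lengths give you only part of the answer, and for the rest, note that the bond orders are of Wiberg's kind, computed with GFN2-xTB. For the three bonds you named at the outset, the computation finds an O2-H5 bond order of 0.36 at the saddle point, a C1-O9 bond order of 0.31 and a C5-H5 bond order of 0.43. Around C4 you see a C4-O2 bond order of 1.44 and an O9-C4 bond order of 1.46. Between the two carbons that lose their substituents, you see a C1-C5 bond order of 1.35.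

How high does the barrier lie, then, and where does the step finish? Both geometries and energies come from OrbMol v2, a neural network potential. The potential aims to copy ωB97M-V with def2-TZVPD. The electronic energies were corrected by a small network trained on like steps at the potential's target DFT level. For what comes next, the measure is gas-phase free energy (Grimme's treatment of low modes, 1 atm and 298 K), from the path's first minimum. The calculation gives a 50.2 kcal/mol barrier. For the step as a whole, it finds an energy change of 0.6 kcal/mol, from the first minimum to the last, the products lying together as one complex. One initial conformer stands behind the barrier. The correction enters the electronic energy only, and the thermal terms are the potential's own.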